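Start with what the forecaster could see, and what it could not. It saw the structures, the bonds that change and what was being asked, and it saw no number of the calculation. You have the same drawing in front of you: `c1(cn2cc(ccc2n1)NC(=O)c1ccc(cc1)-c1ccc(C(F)(F)F)cc1)[C@@H:6]([CH3:4])[O:8][C:1](C)=[O:2]>>[O:8]=[C:1]([OH:2])C.c1cc(ccc1-c1ccc(C(F)(F)F)cc1)C(Nc1ccc2nc(cn2c1)[CH:6]=[CH2:4])=O`. This is a loss of acetic acid from an acetate.

Read it with me. On the left, O8 links C1 of the acetyl unit to C6, and C6 bears the methyl carbon C4 and a fused ring system. That ring system bears, through an amide, a biaryl with a trifluoromethyl group. On the right stand two molecules. In one, the former H4 is bonded to O2, C1-O2 has dropped to a single bond and C1 is double-bonded to O8. In the other, C6 and C4 share a double bond. So which bonds must change? O2-H4 forms, while O8-C6 and C4-H4 break.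

What would you make of this with no computer at hand? The forecaster judged the substituent on C6 to matter most. It expected cleavage of O8-C6 to run ahead of proton transfer, with positive charge on C6 and negative charge on the departing carboxylate. It reasoned that the imidazopyridine ring should stabilise that cation about as well as a phenyl ring or better. The forecaster thought the remote amide and the trifluoromethyl biaryl too distant to have much effect. The forecaster reasoned that secondary substitution and benzylic-like conjugation should each lower the barrier below that of a simple primary alkyl acetate. It expected the stabilised centre to let O8-C6 stretch before the proton moved much. It expected C4-H4 to be clearly stretched because the carboxylate oxygen should be a fairly strong base and the adjacent cation should acidify H4.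

Now to the calculation. Energies and geometries rest on OrbMol v2 (a neural network potential). The potential aims to copy ωB97M-V/def2-TZVPD. A small network trained on related steps at the potential's target DFT level corrected each electronic energy. Barriers start from the minimum on the reactant side, as gas-phase electronic energy.

How high is the climb? The calculation shows an activation barrier of 48.1 kcal/mol. The blind guess of 41.0 kcal/mol for the barrier turned out 7.1 kcal/mol too low. Set the two sides of the step against each other and you get a reaction energy of 11.1 kcal/mol from one end of the path to the other, with the products together as one complex. The barrier belongs to a single initial conformer.

What do the bonds look like? Take them one at a time. Wiberg bond orders stem from GFN2-xTB. The bond that forms, O2-H4, has an O2-H4 bond order of 0.33 in the transition state and O2-H4 at 1.35 Å at the transition state. Next comes O2-H4 at 0.98 Å at the path's product end. The acetate unit at the saddle point has a C1-O2 bond order of 1.41 in the transition structure and a C1-O8 bond order of 1.51. Between the two carbons, the saddle point has a C6-C4 bond order of 1.37.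

And the bond that breaks at C6? The saddle point gives it an O8-C6 bond order of 0.25. Its geometry has O8-C6 measuring 1.46 Å at the reactant end of the path and O8-C6 at 2.08 Å at the transition state. The forecast of 2.20 Å for O8-C6 turned out 0.12 Å too long.

What remains? The hydrogen's old bond shows a C4-H4 bond order of 0.49. The optimised structures have C4-H4 of length 1.09 Å at the path's reactant end and C4-H4 at 1.29 Å in the transition structure. The guess of 1.26 Å for C4-H4 lay 0.03 Å too short. Electronic energies contain no zero-point energy, and a hydrogen moves in this step.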